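`[Rh+2:6]<-1<-2<-3<-4(<-[n:3]5c(-c6[cH:5]cncc6)cncc5[NH:1]c5cc(ccc5)C)([O:4]C(C(C)(C)C)=[O:2])<-[c-]5([c]4([c]3([c]2(C)[c]15C)C)C)C`

The organic partner is a pyrazine ring substituted on both carbons flanking N3: one carbon carries a pyridine ring, attached at the carbon opposite the pyridine nitrogen, and the other carries an amine nitrogen bearing H1 and a meta-methylphenyl group, with the whole partner sitting on Rh6 through N3 alone: `[Rh+2:6]<-1<-2<-3<-4(<-[n:3]5c(-c6[cH:5]cncc6)cncc5[NH:1]c5cc(ccc5)C)([O:4]C(C(C)(C)C)=[O:2])<-[c-]5([c]4([c]3([c]2(C)[c]15C)C)C)C>>[Rh+2:6]<-1<-2<-3<-45(<-[n:3]6c(cncc6[NH:1]c6cc(C)ccc6)-c6[c:5]5cncc6)(<-[O:4]=C([OH:2])C(C)(C)C)<-[c]5(C)[c]4([c]1([c]2(C)[c-]53C)C)C`.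

The origin of both energies and geometries is OrbMol v2, a neural network potential. In the starting complex Rh6 bears pentamethylcyclopentadienyl and pivalate. Within the carboxylate, O4 sits on Rh6, while O2 is the carbonyl oxygen, attached to carbon alone. What happens here is a carbon-hydrogen cleavage at rhodium in which a bound carboxylate takes the hydrogen. By the drawing, Rh6-C5 and H5-O2 form, and C5-H5 breaks. Here C5 is the pyridine carbon neighbouring the carbon that links the two rings. The final drawing carries a neutral acid held on Rh6 through its carbonyl oxygen, O4. Rh6 now also holds the organic partner at two atoms, N3 and C5, in a chelate ring that runs through the two carbons linking pyrazine and pyridine. The pyridine nitrogen, the second pyrazine nitrogen and the amine stay off the metal throughout.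

The drawing leaves several questions open. Is C5 already touching the metal at the start? The drawing leaves it out, but at the start C5 is in contact with Rh6. Where does the opening of the chelate stand in the count? Opening the carboxylate chelate comes before this step and is not in the barrier. What charge does the system carry? The complex is a cation with one charge, treated without a counterion.

How do the three points compare in shape? In the starting form Rh6-C5 is 2.62 Å, at the top of the barrier 2.21 Å, in the final form 2.04 Å. In the starting form C5-H5 is 1.09 Å, at the top of the barrier 1.34 Å; H5-O2 is 1.31 Å at the top of the barrier and 0.99 Å in the final form. At the top of the barrier the angle C5-H5-O2 comes to 166°. For the carboxylate oxygen on the metal, Rh6-O4 stands at 2.11 Å at the top of the barrier, against 2.07 Å in the starting form and 2.17 Å in the final form, and the angle O4-Rh6-C5 measures 101° at the top of the barrier. The angle N3-Rh6-C5 is 77° at the top of the barrier and 78° in the final form. Does the amine hydrogen H1 reach the carboxylate along the way? The contact H1···O4 is 1.9 Å in the starting form, 2.1 Å at the top of the barrier and 2.3 Å in the final form.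

What remains is the energy. OrbMol v2 aims to copy ωB97M-V/def2-TZVPD, and a small network taught at this level on similar steps corrected its electronic energies. The electronic energies contain no zero-point energy, and a hydrogen moves in this step. Gas-phase electronic energy is meant, measured from the first minimum. The step passes through a saddle point 10.6 kcal/mol above the start. One starting conformer lies behind the barrier. Counted from the start, the final form is 2.9 kcal/mol lower, and the profile gives 13.5 kcal/mol for the reverse step.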